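The two reactions differ in one group. In the difluoromethyl member the molecule with the carbon-nitrogen double bond is `C/N=C/CC(F)F`, and in the trifluoromethyl member it is `C/N=C/CC(F)(F)F`: one fluorine in place of one hydrogen at the end of the chain. The other partner, `FC(F)(F)[C:9]#[N+:2][S-:8]`, is shared by both reactions, its own trifluoromethyl group on C9 included.

As drawn for the difluoromethyl member, the reaction is `FC(F)(F)[C:9]#[N+:2][S-:8].C/[N:3]=[CH:7]/CC(F)F>>C[N:3]1[C:9](C(F)(F)F)=[N:2][S:8][C@H:7]1CC(F)F`. C9-N3 forms and S8-C7 forms, so a ring closes, and N3-C7 drops to a single bond while C9-N2 drops from a triple to a double bond. The varied group stands on the methylene carbon attached to C7. It is thus one carbon away from an atom that gains a bond, and it sits on no reacting atom itself.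

What does that one fluorine do to the barrier, and what does it do to the bonds that form? The setting, unless another is named: electronic energy, ωB97M-V/def2-TZVP//B3LYP-D3(BJ)/def2-SVP, the gas phase, with a barrier measured from the separated molecules. Between the two members, going from the trifluoromethyl member to the difluoromethyl member lowers the barrier in electronic energy above the separated molecules at ωB97M-V/def2-TZVP//B3LYP-D3(BJ)/def2-SVP in the gas phase by 1.1 kcal/mol, from -1.0 kcal/mol to -2.1 kcal/mol.

Now the transition states, one member beside the other. Bond orders are Wiberg bond orders in the IAO basis, at B3LYP-D3(BJ)/def2-SVP. The transition state is early in both members.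

The bond to take up now is S8-C7, whose carbon C7 carries the chain with the varied group. How long is it at each saddle point? S8-C7 at the transition state of the trifluoromethyl member, 3.29 Å, is shorter than that bond at the transition state of the difluoromethyl member, 3.40 Å.

Then comes C9-N3, at the carbon of the shared partner. How long is it, how far have the two forming bonds come, and how evenly? The two members are about the same in the C9-N3 distance, the mean share of their change in bond order that the two forming bonds have made and the synchronicity, all at the transition state. The trifluoromethyl member has 2.01 Å for C9-N3 and 3.29 Å for S8-C7 at the transition state of the trifluoromethyl member, and the difluoromethyl member has 2.01 Å for C9-N3 and 3.40 Å for S8-C7 at the transition state of the difluoromethyl member. Within the trifluoromethyl member, which of the two forming bonds has come further? At the transition state of the trifluoromethyl member, C9-N3 is further along than S8-C7.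

Where does each reaction end? The product of the difluoromethyl member is `CN1C(C(F)(F)F)=NS[C@H]1CC(F)F`, and that of the trifluoromethyl member is `CN1C(C(F)(F)F)=NS[C@@H]1CC(F)(F)F`. The reaction energy in electronic energy between the separate, relaxed molecules of the two sides at ωB97M-V/def2-TZVP//B3LYP-D3(BJ)/def2-SVP in the gas phase for the trifluoromethyl member, -55.3 kcal/mol, and that for the difluoromethyl member, -55.8 kcal/mol, are about the same.

One further pair of barriers belongs here. The barrier in electronic energy above the separated molecules at B3LYP-D3(BJ)/def2-SVP in the gas phase for the trifluoromethyl member, -5.7 kcal/mol, is higher than that for the difluoromethyl member, -7.3 kcal/mol.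

Does the S8-C7 distance at the transition state go along with the barrier in this pair? In this pair the lower barrier in electronic energy above the separated molecules at ωB97M-V/def2-TZVP//B3LYP-D3(BJ)/def2-SVP in the gas phase goes with the longer S8-C7 distance at the transition state.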